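`CS[c:2]1o[cH:7][cH:3][cH:1]1.C1CC1[CH:5]=[O:4]>>CS[C@@:2]12O[C@@H:7]([CH:3]=[CH:1]1)[O:4][C@@H:5]2C1CC1`

`CO[c:2]1o[cH:7][cH:3][cH:1]1.C1CC1[CH:5]=[O:4]>>CO[C@:2]12O[C@H:7]([CH:3]=[CH:1]1)[O:4][C@H:5]2C1CC1`

As drawn, from left to right, either reaction is a hetero-Diels-Alder reaction of a diene with a heterodienophile.

The single change between the two structures is the group on C2 of the furan ring: the methylthio member carries a methylthio group there, the methoxy member a methoxy group. In each furan, the ring oxygen is bonded to C2 and C7, and the ring is completed by C1 and C3, with C1 on C2 and C3 on C7. C7 bears a hydrogen. The partner in both members is cyclopropanecarbaldehyde, whose carbonyl carbon C5 bears a cyclopropyl ring and a hydrogen and is double-bonded to O4. In each reaction, C2-C5 forms and C7-O4 forms. Within the furan, C2-C1 drops to a single bond, C3-C7 drops to a single bond, and C1-C3 rises to a double bond. In the aldehyde, C5-O4 drops to a single bond. The varied group sits directly on C2, an atom that gains a bond. Each product is a bicycle with seven ring atoms: the bridgeheads C2 and C7 are joined by the furan oxygen, by C1 and C3, and by C5 and O4. The varied group stays on bridgehead C2, and the cyclopropyl ring stays on C5.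

The barriers are told at B3LYP-D3(BJ)/def2-SVP, in the gas phase, all of them; both kinds of energy rest on the geometries computed at B3LYP-D3(BJ)/def2-SVP, and the harmonic frequencies are computed there too; no lower barrier is named where the two lie within 1.0 kcal/mol; either member's barrier starts from the separated molecules; 298.15 K and 1 atm, ideal gas, are the conditions of the free energies; from two separated molecules a barrier in free energy also counts the free motion that is lost when the two move as one at the saddle point, which the electronic energy leaves out. The members are compared by their exo transition states, and the endo ones are left out.

In electronic energy the calculation gives 29.6 kcal/mol for the methylthio member and 29.0 kcal/mol for the methoxy member; at 0.6 kcal/mol apart the two are too close to call.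

The barriers in free energy are 45.2 kcal/mol for the methylthio member and 43.7 kcal/mol for the methoxy member: the methoxy member has the lower one, by 1.5 kcal/mol.

Going from electronic energy to free energy, the barrier of the methylthio member moves by +15.6 kcal/mol, that of the methoxy member by +14.7 kcal/mol; with its sign, as the methoxy member's barrier less the methylthio member's, the gap reads -0.6 kcal/mol and then -1.5 kcal/mol: a move of 0.9 kcal/mol.

With 509 pairs of 516 reactions of this class counted, the median size of a barrier's move is 15.2 kcal/mol, that of a gap's move 0.4 kcal/mol; 0.7 kcal/mol or less holds for eight of ten gaps; the order that is called in electronic energy, in 357 pairs, stands in free energy in 325, is turned round in none and is too close to call in 32; this pair is among those counted.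

As for a further pair of this class, the gap in electronic energy carries over to free energy as it is, within 0.7 kcal/mol in eight cases of ten; the barriers themselves move at least twice as far: 15.2 kcal/mol in the median against 0.4 kcal/mol; these numbers are on the change of the kind of energy alone, not on how true the harmonic treatment is.

This pair's gap moves by 0.9 kcal/mol, beyond the 0.7 kcal/mol that eight of ten keep; in electronic energy the two are too close to call; in free energy the methoxy member has the lower barrier.

How often such an estimate holds was counted on some computed cases of the class; for further cases it may hold less often.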